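Read off the drawing, `C[C:8]#[CH:9].FC(F)(F)c1ccc([S:2][OH:3])cc1>>C[C:8](=[CH2:9])[S@:2](c1ccc(C(F)(F)F)cc1)=[O:3]`, the two carbons of the triple bond differ in what they carry: C8 bears a methyl group and C9 bears one hydrogen. That molecule is propyne, a terminal alkyne with C8 as its inner carbon and C9 as its end carbon. The other molecule is a sulfenic acid, in which S2 is bonded to a benzene ring on one side and to O3 on the other, and O3 carries H3. The benzene ring holds a trifluoromethyl group on the carbon opposite the one joined to S2. The link between S2 and O3 is drawn as a single bond in this molecule. H3 passes from oxygen to the end carbon of the alkyne: the O3-H3 bond breaks and the C9-H3 bond forms. In the same step S2 attaches to the inner carbon, and the C8-S2 bond forms. C9-C8 drops from a triple to a double bond. New in the product are a methylene end at C9, which holds the former H3, and a sulfoxide sulfur at S2, which now bears C8 and has O3 drawn doubly bound to it.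

37 reactions that we have computed ourselves make up a card (the numbers of one class's reactions, counted together) of this reaction's class: each is, as drawn, a syn addition of a sulfenic acid to an alkyne over five centres, giving the vinyl sulfoxide; they all pair ethyne with a sulfenic acid, or a terminal alkyne with methanesulfenic acid or another sulfenic acid; their size: 10 to 16 non-hydrogen atoms in all. Among the card's reactions the group on the triple bond and the group on the sulfur of a sulfenic acid change. Measured from the separated molecules, every barrier here is an electronic energy at ωB97M-V/def2-TZVP//B3LYP-D3(BJ)/def2-SVP in the gas phase. The barriers on the card centre on a median of 13.1 kcal/mol and, for eight of ten, stay between 11.6 kcal/mol and 16.1 kcal/mol. The card's test on itself: each member is left out in turn and given the median of the others; the mean absolute error is 1.6 kcal/mol, and 73% of the estimates lie within two kcal/mol. For this reaction, left out of the count, the card says 13.0 kcal/mol. The barrier that the calculation finds for this reaction is 13.5 kcal/mol. Among the card's barriers this one lies inside the span that holds eight of ten. The estimate stands 0.5 kcal/mol too low, which is smaller than the 1.6 kcal/mol that the card errs by on the mean. At the saddle point, eight of ten of the card's reactions show C9-H3 at 1.38 Å to 1.49 Å; estimate 1.44 Å, calculation 1.38 Å; eight of ten of the card's reactions show C8-S2 at 2.36 Å to 2.46 Å; estimate 2.39 Å, calculation 2.46 Å; eight of ten of the card's reactions show O3-H3 at 1.13 Å to 1.21 Å; estimate 1.17 Å, calculation 1.22 Å.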